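`COB(OC)[CH:7]=[CH2:9].C[C:8](=[O:6])[O:3][OH:4]`

Which bonds change when peracetic acid hands an oxygen atom to a vinyl boronic ester, and how high is the barrier of this step?

The alkene carbon C7 carries the boron atom and one hydrogen, and the boron atom carries two methoxy groups. The other alkene carbon, C9, is a methylene end. In the peracid, C8 carries a methyl group, is doubly bonded to O6 and singly bonded to O3; O3 is joined to O4, and O4 carries the hydrogen H4. The reaction as drawn is `COB(OC)[CH:7]=[CH2:9].C[C:8](=[O:6])[O:3][OH:4]>>COB(OC)[C@@H:7]1[CH2:9][O:4]1.C[C:8]([OH:6])=[O:3]`.

Reading across the arrow, O4 is the atom that changes its neighbours. On the reactant side it is bound to O3 and H4, and on the product side it is bound to C7 and C9. So C9-O4 forms, C7-O4 forms, O4-O3 breaks and O4-H4 breaks, while C9-C7 drops to a single bond. The hydrogen stays within the acid part: H4-O6 forms and C8-O6 drops to a single bond, so the former carbonyl oxygen ends as the hydroxyl oxygen of acetic acid. O3-C8 rises to a double bond, so O3 is the new carbonyl oxygen. The epoxide drawn as product is a three-membered ring of two carbons and one oxygen. The boron atom keeps its two methoxy groups and its bond to C7 on both sides of the arrow, and the methyl group on C8 stays in place as well. All four species as drawn are neutral, and the arrow carries every one of these changes in the same step.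

Each number in a solvent rests on single points at the gas-phase geometries, in electronic energy at B3LYP-D3(BJ)/def2-SVP, and is set against the gas phase; the barrier is counted from the complex of the two partners; up to 0.5 kcal/mol counts as about the same. The calculation finds a barrier of 20.9 kcal/mol in the gas phase. With the conductor-like model, acetonitrile lowers the barrier by 1.7 kcal/mol; toluene lowers it by 0.9 kcal/mol. With SMD, acetonitrile lowers the barrier by 0.8 kcal/mol; toluene lowers it by 0.4 kcal/mol: the second counts as about the same as in the gas phase. Between the conductor-like model and SMD the barrier differs most for acetonitrile: by 0.9 kcal/mol, SMD's being the higher. By charge is meant the IAO charge. The named atoms are C7 and C9 of the vinyl group, O4 and O3 of the peroxide link, H4 on O4, and C8 and O6 of the carboxyl part of the peracid; at them C9-O4 forms, C7-O4 forms, H4-O6 forms, O4-H4 breaks, O4-O3 breaks, O3-C8 rises to a double bond, C9-C7 drops to a single bond and C8-O6 drops to a single bond. Signs aside, the named atoms bear about as much charge at the transition state as at the reactant end of the path. Take 100 steps computed alike whose named atoms bear about as much charge, signs aside, at the transition state: acetonitrile in the conductor-like model lowers the barrier in 51 of them, leaves it about the same in 33 and raises it in 16; this step is among the 51 with the lower barrier; in SMD acetonitrile lowers this step's barrier.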